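Two reactions go up on the board side by side: the first reaction is `C[C@H:8]1[O:5][C@H:4]1[CH2:3]O>>C[C@@H:8]([O+:5]=[CH-:4])[CH2:3]O`, and the second reaction is `C1C[CH2:10]N1[CH:7]=[O:9]>>C1C[C@H:10]2N1[C@H:7]2[OH:9]`. How does the barrier of the epoxide's ring opening stand against that of the formamide's ring closure, at the electronic energy and again at the free energy?

We begin with the first reaction. The starting molecule is an epoxide, a ring of three atoms: C8, O5 and C4. C8 carries a methyl group and a hydrogen. C4 carries a hydrogen and a hydroxymethyl group, and C3 is the carbon of that group. We follow C3 with a finger. In the epoxide it hangs on C4, and at the end of the arrow it hangs on C8. So C4-C3 breaks and C8-C3 forms. C8-C4 breaks too, and the ring is gone. Two bonds break in the epoxide and one forms, all three between carbons. C8 now holds its methyl group, its hydrogen, O5 and C3. C4 holds its hydrogen and O5, and those are its only two neighbours. O5-C4 rises to a double bond in the drawing, with a positive charge on O5 and a negative charge on C4. At the end we have an open chain, with the hydroxymethyl group on C8 and a charged end made of one oxygen and one carbon. The hydroxyl oxygen stays on C3 and the methyl group stays on C8 throughout.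

Now the second reaction. The starting molecule is a formamide: a formyl group, with C7 as its carbon and O9 as its oxygen, sits on the nitrogen of a ring of four atoms. That ring holds the nitrogen and three methylene carbons. C10 is one of the two ring carbons bonded to the nitrogen, and H10 is one of its hydrogens. We follow H10. It starts on C10 and ends on O9, so C10-H10 breaks and O9-H10 forms. In the same step C7-C10 forms, joining the formyl carbon to the ring carbon. O9-C7 drops to a single bond, so the carbonyl oxygen of the start is a hydroxyl oxygen at the end. The nitrogen, C7 and C10 make a new ring of three atoms, and it shares the bond between the nitrogen and C10 with the old ring of four. C7 ends with four neighbours: the nitrogen, C10, O9 and its own hydrogen. Here two bonds form and one breaks, and the end of the arrow shows two fused rings, a hydroxyl group and no formal charges.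

The two drawings share some features. Each starts from a small ring with a heteroatom in it, and each makes a new carbon-carbon bond. They part ways elsewhere. The epoxide gives up its ring, and the formamide gains one. The epoxide has its oxygen inside the ring, and the formamide has its oxygen outside the ring and a nitrogen inside. The epoxide's end carries drawn charges, and the formamide's end carries none.

With the epoxide on one side of the board and the formamide on the other, in the second reaction a hydrogen is among the atoms whose bonds form or break, in the first reaction none is; both start from one molecule and end as one; the two are paired because their electronic barriers lie within 5.0 kcal/mol, their heavy atoms within three, they share no molecule and are not of one class.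

In the epoxide's drawing the bonds to hydrogen sit on the methyl group, on C8 and C4, on C3 and on the hydroxyl oxygen. In the formamide's drawing they sit on the three ring methylene carbons and on C7.

All barriers here stand at ωB97M-V/def2-TZVP on geometries from B3LYP-D3(BJ)/def2-SVP in the gas phase; each barrier is counted from the minimum at the reactant end of the path. A frequency calculation at B3LYP-D3(BJ)/def2-SVP gives the zero-point and thermal terms; the temperature is 298.15 K.

From electronic energy to free energy, the first reaction's barrier in kcal/mol reads 99.1 (electronic energy), 96.8 (zero-point energy added), 96.5 (enthalpy), 97.5 (free energy, harmonic, 1 atm), 97.3 (free energy, low modes after Grimme, 1 M).

The barrier of the second reaction, kind by kind, in kcal/mol: 99.8 (electronic energy), 95.9 (with zero-point energy), 95.4 (enthalpy), 97.2 (free energy, harmonic, 1 atm), 96.8 (free energy, low modes after Grimme, 1 M).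

Moving the standard state from 1 atm to 1 M leaves both free-energy barriers as they are: in each reaction one species goes in and one saddle point comes out. The low modes' treatment after Grimme moves the first reaction's barrier by -0.2 and the second's by -0.4 kcal/mol in the last step, apart from the standard state.

The two barriers lie within 1.0 kcal/mol of each other at both ends of the series, in electronic energy and in free energy (low modes after Grimme, 1 M). Zero-point energy gives +1.6, the step to enthalpy +0.2, the step to free energy -0.8 and the last step +0.2 kcal/mol to the first reaction's barrier less the second's: in sum +1.2 kcal/mol, from -0.7 kcal/mol in electronic energy to +0.5 kcal/mol in free energy (low modes after Grimme, 1 M); a plus raises the first reaction's barrier against the second's. Of the four steps zero-point energy moves the gap most; that step leads in 74 of every 100 pairs of this kind (a hydrogen at the changing bonds in one reaction alone; both from one molecule to one) chosen as this one is, computed alike, in which one step leads at all; what zero-point energy gives, the step to free energy takes back in part. With zero-point energy the second reaction's barrier changes by -3.9 and the first reaction's by -2.3 kcal/mol: the lower step is the second reaction's.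

Back at the drawing of the formamide, C10-H10 joins one of the two ring carbons bonded to the nitrogen to the hydrogen H10.

Counted off the drawings, the first reaction has eight bonds to hydrogen at its start and the second seven. Above 2,500 cm-1 the first reaction has eight modes in the reactant and eight at the saddle point, the second seven and six; in both the first count equals the number of bonds to hydrogen atoms; the second reaction has one such mode fewer at its saddle point and one bond to hydrogen that breaks, C10-H10; the first reaction has none fewer and none that breaks. The modes above 2,500 cm-1 move the first reaction's barrier by -0.5 and the second's by -4.0 kcal/mol: the second reaction's part is the lower; all other modes together move the first's by -1.8 and the second's by +0.1 kcal/mol.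

As in 79 of 100 pairs of this kind, the reaction with a hydrogen among the atoms whose bonds form or break has the lower zero-point step; this share is counted over all pairs of the kind, and asks only which zero-point step is the lower. The modes above 2,500 cm-1 are the stretches of the bonds to hydrogen; in the second reaction the hydrogen whose bond breaks has no such stretch at the saddle point, and that stretch's zero-point energy comes off the barrier; the modes above 2,500 cm-1 put 3.5 kcal/mol between the two zero-point steps, and all other modes together close 1.9 kcal/mol of that gap again.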